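`O=C[C:4]([CH:7]=[CH2:9])=[CH2:1].Fc1ccc(C[CH:6]=[O:3])cc1`

On the diene `[CH2:9]=[CH:7][C:4](=[CH2:1])C=O` a formyl group sits on the internal carbon C4, which is bonded to the terminal carbon C1 and to C7, and C7 carries the terminal carbon C9. Its partner is an aldehyde, whose carbonyl carbon C6 and oxygen O3 are the other two reacting atoms. For the 4-fluorophenyl member the step is drawn as `O=C[C:4]([CH:7]=[CH2:9])=[CH2:1].Fc1ccc(C[CH:6]=[O:3])cc1>>O=C[C:4]1=[CH:7][CH2:9][C@H:6](Cc2ccc(F)cc2)[O:3][CH2:1]1`. Two bonds form, C9-C6 and C1-O3. In the drawing C4-C1, C9-C7 and C6-O3 each drop to a single bond, and C7-C4 rises to a double bond. The aldehyde `[O:3]=[CH:6]Cc1ccc(F)cc1` carries a 4-fluorophenyl group on the methylene attached to C6, and the aldehyde `CN(C)C(=O)C[CH:6]=[O:3]` carries a dimethylcarbamoyl group on that same methylene. The change therefore stands one carbon away from C6, on no atom that gains or loses a bond. Each product holds a ring of six atoms, `O=CC1=CC[C@H](Cc2ccc(F)cc2)OC1` and `CN(C)C(=O)C[C@@H]1CC=C(C=O)CO1`.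

The forecaster reasoned that the empty orbital of the aldehyde carbonyl would accept density from the diene, and that whatever polarised this carbonyl should ease the approach. The fluorine was thought to lie too remote to matter. The forecaster expected the second carbonyl of the dimethylcarbamoyl group to pull on C6 and to polarise the aldehyde carbonyl. It reasoned that the amide group could also interact favourably with the formyl group of the diene, and that the fluorophenyl ring could not match this. The forecaster concluded that the dimethylcarbamoyl member would have the lower barrier by a clear gap.

Unless the sentence names something else, read every energy as electronic energy at ωB97M-V/def2-TZVP on geometries from B3LYP-D3(BJ)/def2-SVP in the gas phase and every barrier as measured from the separated molecules. On the direction of the effect, the blind forecast that the dimethylcarbamoyl member would have the lower barrier does not hold: the barrier in electronic energy above the separated molecules at ωB97M-V/def2-TZVP//B3LYP-D3(BJ)/def2-SVP in the gas phase for the 4-fluorophenyl member, 19.5 kcal/mol, is lower than that for the dimethylcarbamoyl member, 21.1 kcal/mol. The blind forecast of 1.5 kcal/mol for the gap by which the dimethylcarbamoyl member would lie below the other, both barriers taken in electronic energy above the separated molecules at ωB97M-V/def2-TZVP//B3LYP-D3(BJ)/def2-SVP in the gas phase, came out 3.1 kcal/mol too large. The barrier in electronic energy above the separated molecules at ωB97M-V/def2-TZVP//B3LYP-D3(BJ)/def2-SVP in the gas phase of the 4-fluorophenyl member lies 1.6 kcal/mol below that of the dimethylcarbamoyl member.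

Now the transition states. In each member the reacting atoms form a ring of six atoms, with an endo shape. The bond orders are of Wiberg's kind, in the IAO basis and the charges are IAO charges, at B3LYP-D3(BJ)/def2-SVP. The bond to ask about is C9-C6, at the carbon that bears the changed methylene, and then C1-O3, at the oxygen of the same aldehyde; the charges on these four atoms complete the comparison. The two members are about the same in the C9-C6 distance, the C1-O3 distance, the charge on C9, the charge on C1, the charge on C6 and the charge on O3, all at the transition state. As for the place of the saddle point on the path, the transition state is central in both members. Where the step ends, the reaction energy in electronic energy between the separate, relaxed molecules of the two sides at ωB97M-V/def2-TZVP//B3LYP-D3(BJ)/def2-SVP in the gas phase for the dimethylcarbamoyl member, -33.2 kcal/mol, and that for the 4-fluorophenyl member, -32.4 kcal/mol, are about the same. The barrier in electronic energy above the separated molecules at B3LYP-D3(BJ)/def2-SVP in the gas phase for the dimethylcarbamoyl member, 15.9 kcal/mol, is higher than that for the 4-fluorophenyl member, 12.6 kcal/mol.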